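In `CC(C)(C)[CH:5]=[C:6]=O` a tert-butyl group and a hydrogen sit on C5, the terminal carbon of the cumulene, and C6 next to it carries the oxygen. In `CC(Cl)=[C:1]=[O:3]` the central carbon C1 is doubly bonded to O3, and its other neighbour bears a methyl group and a chlorine. The reaction as drawn is `CC(C)(C)[CH:5]=[C:6]=O.CC(Cl)=[C:1]=[O:3]>>C/C(Cl)=[C:1]1/[C@H:5](C(C)(C)C)[C:6](=O)[O:3]1`. The step drawn here, read from left to right, is a [2+2] cycloaddition of two ketenes to a 4-alkylidene beta-lactone (the diketene type). C5-C1 forms and C6-O3 forms, while C5-C6 drops to a single bond and C1-O3 drops to a single bond. The product, `C/C(Cl)=C1\OC(=O)[C@H]1C(C)(C)C`, holds a four-membered ring with an exocyclic double bond.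

From these structures the forecaster reasoned that C5 should attack C1, the electrophilic site of the chloro ketene. It reasoned that the chlorine and the methyl group should stabilise the negative charge on that fragment, though it was mistaken to count the methyl group, a weak electron donor, with the electron-withdrawing chlorine. The forecaster thought that the tert-butyl group should make C5 a better nucleophile. It expected some cost as C5 grew tetrahedral. The forecaster reasoned that two ketenes should release energy on losing one double bond each. It expected the new four-membered ring to temper that gain. The forecaster concluded that the help of the substituents should keep the barrier in check, and that the reaction should still release energy.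

Unless something else is named, an energy here is an electronic energy at ωB97M-V/def2-TZVP on geometries from B3LYP-D3(BJ)/def2-SVP in the gas phase, and a barrier is counted from the separated molecules. The calculation finds a 16.6 kcal/mol barrier in electronic energy above the separated molecules at ωB97M-V/def2-TZVP//B3LYP-D3(BJ)/def2-SVP in the gas phase. As to the height of the saddle point, the blind forecast of 24.0 kcal/mol for the barrier in electronic energy above the separated molecules at ωB97M-V/def2-TZVP//B3LYP-D3(BJ)/def2-SVP in the gas phase lies 7.4 kcal/mol over the calculated value.

Next comes a 17.8 kcal/mol barrier in electronic energy with zero-point energy above the separated molecules at ωB97M-V/def2-TZVP//B3LYP-D3(BJ)/def2-SVP in the gas phase. Going from electronic energy to electronic energy with zero-point energy at B3LYP-D3(BJ)/def2-SVP in the gas phase raises the barrier, counted from the separated molecules, by 1.3 kcal/mol. One rung on stands a 17.3 kcal/mol barrier in enthalpy above the separated molecules at ωB97M-V/def2-TZVP//B3LYP-D3(BJ)/def2-SVP in the gas phase. Going from electronic energy to enthalpy at B3LYP-D3(BJ)/def2-SVP in the gas phase moves the barrier, counted from the separated molecules, by 0.7 kcal/mol, which counts as about the same. The free energy of activation is the difference in free energy between the saddle point and its starting point, the quantity that enters the rate constant in transition-state theory. Here the saddle point stands at a 31.3 kcal/mol barrier in free energy (harmonic, 1 atm) above the separated molecules at ωB97M-V/def2-TZVP//B3LYP-D3(BJ)/def2-SVP in the gas phase. Going from electronic energy to free energy (harmonic, 1 atm) at B3LYP-D3(BJ)/def2-SVP in the gas phase raises the barrier, counted from the separated molecules, by 14.7 kcal/mol. The same saddle point also appears as a 31.7 kcal/mol barrier in free energy (low modes after Grimme, 1 atm) above the separated molecules at ωB97M-V/def2-TZVP//B3LYP-D3(BJ)/def2-SVP in the gas phase. The last two versions are a 29.4 kcal/mol barrier in free energy (harmonic, 1 M) above the separated molecules at ωB97M-V/def2-TZVP//B3LYP-D3(BJ)/def2-SVP in the gas phase and a 29.8 kcal/mol barrier in free energy (low modes after Grimme, 1 M) above the separated molecules at ωB97M-V/def2-TZVP//B3LYP-D3(BJ)/def2-SVP in the gas phase.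

The same geometries can be rescored with other functionals and basis sets. The barrier in electronic energy above the separated molecules in the gas phase, always with the saddle point and the minima on both sides as optimised at B3LYP-D3(BJ)/def2-SVP, comes to 13.5 kcal/mol at B3LYP-D3(BJ)/def2-SVP, 13.7 kcal/mol at B3LYP-D3(BJ)/6-31G(d), 17.1 kcal/mol at B3LYP-D3(BJ)/def2-TZVP, 13.2 kcal/mol at PBE0-D3(BJ)/def2-TZVP and 16.6 kcal/mol at ωB97M-V/def2-TZVP. Taken one at a time, in electronic energy in the gas phase, the change from B3LYP-D3(BJ)/def2-SVP to B3LYP-D3(BJ)/def2-TZVP//B3LYP-D3(BJ)/def2-SVP raises the barrier, counted from the separated molecules, by 3.6 kcal/mol. Next, in electronic energy in the gas phase, the change from B3LYP-D3(BJ)/def2-SVP to B3LYP-D3(BJ)/6-31G(d)//B3LYP-D3(BJ)/def2-SVP moves the barrier, counted from the separated molecules, by 0.1 kcal/mol, which counts as about the same. Finally, in electronic energy in the gas phase, the change from B3LYP-D3(BJ)/def2-SVP to PBE0-D3(BJ)/def2-TZVP//B3LYP-D3(BJ)/def2-SVP moves the barrier, counted from the separated molecules, by 0.3 kcal/mol, which counts as about the same.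

There remains the place where the step leads. The path closes with a reaction energy of -34.4 kcal/mol in electronic energy between the minima at the two ends of the path at ωB97M-V/def2-TZVP//B3LYP-D3(BJ)/def2-SVP in the gas phase. A second value is a reaction energy of -31.9 kcal/mol in electronic energy between the minima at the two ends of the path at B3LYP-D3(BJ)/def2-SVP in the gas phase. The third value is a reaction energy of -39.2 kcal/mol in electronic energy between the separate, relaxed molecules of the two sides at ωB97M-V/def2-TZVP//B3LYP-D3(BJ)/def2-SVP in the gas phase. The blind forecast of -20.0 kcal/mol for the reaction energy in electronic energy between the separate, relaxed molecules of the two sides at ωB97M-V/def2-TZVP//B3LYP-D3(BJ)/def2-SVP in the gas phase lies 19.2 kcal/mol over the calculated value.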